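Student: How far does the barrier of this step move between two kinds of calculation, and what should I allow for on a next step of its kind?

Tutor: Start with the groups on the reacting atoms, as the drawing has them: `[H]/N=C\[C:1]1([NH:4]N)[NH:2][CH:8]1N>>[H]/N=C\[C:1](=[N:2]\[H])[CH:8](N)[NH:4]N`. Sorted by what happens to the bonds, this step stands with steps that start from one molecule, from a public data set, recomputed alike, in which likewise a carbon-nitrogen bond forms, two carbon-nitrogen bonds break and a carbon-nitrogen single bond becomes a double bond. For the class it counts which bonds change and which of them share an atom, nothing else in the molecule; no member has more than 10 non-hydrogen atoms. The reactant holds a three-membered ring of two carbons and one nitrogen. C1 is bonded to N2 and C8 in that ring, and it also bears an iminomethyl group and a hydrazinyl group, attached through N4. N2 is the ring nitrogen and carries one hydrogen. C8 bears one hydrogen and an amino group. N4 carries one hydrogen and the outer nitrogen of the hydrazinyl group. In the step, C8-N4 forms and N4-C1 breaks, which carries the hydrazinyl group from C1 over to C8. C8-N2 breaks as well, and the ring opens. C1-N2 rises to a double bond. At the saddle point the reacting atoms C1, N2, C8 and N4 form a ring of four atoms. The product `[H]/N=C\[C:1](=[N:2]\[H])[CH:8](N)[NH:4]N` is an open chain with two imine groups side by side, and C8 now holds the amino and hydrazinyl groups. Barriers from the minimum at the reactant end of the path, in electronic energy, in the gas phase, on geometries optimised at B3LYP-D3(BJ)/def2-SVP. The barrier of this step: 48.7 kcal/mol at B3LYP/def2-SVP; 48.3 kcal/mol at B3LYP-D3(BJ)/def2-SVP; the move, -0.4 kcal/mol. Of its class 162 steps are computed alike: for them that move has a median of -0.7 kcal/mol, and eight of ten lie between -1.6 kcal/mol and +0.2 kcal/mol: this step lies inside that span. A median move of -0.7 kcal/mol is less than the scatter around it: the allowance counts for more than the median; for a next step of this class computed alike, add the class's median to its barrier at B3LYP/def2-SVP and allow 0.9 kcal/mol either way for the barrier at B3LYP-D3(BJ)/def2-SVP: it held in eight of ten or more of these steps. With nothing added this step's barriers at B3LYP/def2-SVP and at B3LYP-D3(BJ)/def2-SVP lie 0.4 kcal/mol apart; once the median is added the distance is 0.3 kcal/mol (the sum: 48.0 kcal/mol): within the allowance. The 162 steps counted include this step.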